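The bonds to be made and broken carry their atom labels in the reaction as drawn: `CN(C)C(=O)[C:1]#[N+:9][S-:8].CC(C)(C)[C:7]#[CH:2]>>CN(C)C(=O)[c:1]1[n:9][s:8][cH:2][c:7]1C(C)(C)C`. The step drawn here, read from left to right, is a 1,3-dipolar cycloaddition of a nitrile sulfide to an alkyne. Two bonds form, C1-C7 and S8-C2, each joining an atom of one reactant to an atom of the other. The nitrile sulfide `CN(C)C(=O)[C:1]#[N+:9][S-:8]` is a chain of three atoms, C1, N9 and S8, with a triple bond C1-N9, a formal positive charge on N9 and a formal negative charge on S8. C1 also bears the dimethylamide group, attached through its carbonyl carbon. The alkyne `[CH:2]#[C:7]C(C)(C)C` is a terminal one, with a triple bond C7-C2; C7 bears a tert-butyl group and C2 bears one hydrogen. The two ends of the chain meet the alkyne in one definite sense: C1 bonds to C7, the carbon with the tert-butyl group, and S8 bonds to C2, the carbon with the hydrogen. The product `CN(C)C(=O)[c:1]1[n:9][s:8][cH:2][c:7]1C(C)(C)C` is one molecule, an isothiazole with a five-membered ring. In a drawing with localised bonds, C1-N9 and C7-C2 are double bonds of that ring, each drawn triple on the reactant side. The formal charges on N9 and S8 are gone on the product side, and the drawing marks no bond as broken. In this class two molecules become one; the geometries, the harmonic frequencies and the energies all come from one level, B3LYP-D3(BJ)/def2-SVP in the gas phase; each reaction energy is the difference between the separate, relaxed molecules of the two sides: what the product side has, less what the reactant side has. In electronic energy the reaction energy is -80.7 kcal/mol, with zero-point energy -76.3 kcal/mol: this step's correction comes to +4.4 kcal/mol. Zero-point energy is what vibrations hold even at absolute zero; two molecules end as one, so free motion has turned into further vibrations, and the product side holds more zero-point energy. Class aside, over 22,029 computed steps in which two molecules become one, none larger than 28 non-hydrogen atoms, the correction has a median of +4.5 kcal/mol, and four in five lie between +3.4 kcal/mol and +5.6 kcal/mol; for a similar step of a class not counted here: add 4.5 kcal/mol to its electronic reaction energy; margin 1.1 kcal/mol. That margin comes from the classes counted, most of them cycloadditions, and holds less often outside them. In this class by itself 396 steps are counted: a median correction of +4.1 kcal/mol, with four in five from +3.6 kcal/mol to +4.8 kcal/mol; this step's own correction lies inside that range. The reaction energy with zero-point energy of a further step of this class is estimated by its electronic reaction energy plus 4.1 kcal/mol, the margin being 0.7 kcal/mol, that range's farthest reach from its median; both margins are on the correction between the two kinds of energy, neither on the level's own error. For this step the count of molecules alone leads to -76.2 kcal/mol, the calculation to -76.3 kcal/mol: a gap of 0.1 kcal/mol, inside the count's margin of 1.1 kcal/mol. With the class's median instead, -80.7 kcal/mol plus 4.1 kcal/mol makes -76.6 kcal/mol, 0.3 kcal/mol away from the computed -76.3 kcal/mol, inside the class's margin of 0.7 kcal/mol; of the two the rule by the count of molecules lands nearer.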